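Hydrogen alone sits on the two reacting ends of `[CH:6]#[N+:3][CH2-:9]`: C6 bears one and C9 bears two. In `CS[C:1](C)=[CH2:7]`, C7 bears two hydrogens, while C1 carries a methyl group and a methylthio group; the other side of the step is `CS[C@@:1]1(C)[CH2:9][N:3]=[CH:6][CH2:7]1`. As drawn, from left to right, this step is a 1,3-dipolar cycloaddition of a nitrile ylide to an alkene. The nitrile ylide has C6 at its triple bond to the central nitrogen N3, which bears the positive formal charge, and C9, on the other side of N3, bears the negative one. The alkene has its double bond between C1 and C7. Two bonds form: C6-C7 joins one end of the ylide to the methylene end of the alkene, and C9-C1 joins the other end to the carbon bearing sulfur. No bond breaks outright: C7-C1 drops to a single bond, and the carbon-nitrogen triple bond appears as a double bond in the product. The product is a molecule with no formal charges and a five-membered ring of four carbons and one nitrogen. C1 is drawn there as a stereocentre. One set of geometries, optimised at B3LYP-D3(BJ)/def2-SVP, serves both levels; the comparison is of electronic energies in the gas phase; each reaction energy is taken between the separate, relaxed molecules of the two sides. This step's reaction energy is -71.0 kcal/mol at M06-2X/def2-TZVP and -74.8 kcal/mol at ωB97M-V/def2-TZVP: a shift of -3.8 kcal/mol. Among the 262 steps counted for this class, the shift has its median at -3.8 kcal/mol; -4.3 kcal/mol to -3.4 kcal/mol holds eight of ten; among those counted, this step lies inside that span. With a further step of this class in hand, its reaction energy at M06-2X/def2-TZVP less 3.8 kcal/mol stands for the one at ωB97M-V/def2-TZVP, allowing 0.5 kcal/mol, that span's farthest reach from its median; such a margin covers the move from one level to the other and says nothing of the error left at the second. Worked on this step, -71.0 kcal/mol less 3.8 kcal/mol makes -74.8 kcal/mol: the value at ωB97M-V/def2-TZVP, to the tenth.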